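The bonds to be made and the bonds to be given up, named by their atom labels, all start from this scheme: `[CH2:9]=[S+:5][O-:3].C=CC(=O)[CH:6]=[CH2:4]>>C=CC(=O)[C@@H:6]1[CH2:9][S:5][O:3][CH2:4]1`. The step drawn here, read from left to right, is a 1,3-dipolar cycloaddition of a sulfine (a thiocarbonyl oxide) to an alkene.

Two new bonds have to be made, C9-C6 and O3-C4. As drawn, no bond is lost outright: C9-S5 drops to a single bond, and C6-C4 drops to a single bond. S5-O3 is drawn as a single bond on both sides of the arrow.

The three-atom partner is `[CH2:9]=[S+:5][O-:3]`. C9 is a methylene end with two hydrogens, S5 stands in the middle of the chain with the formal positive charge, and O3 at the other end carries the formal negative charge. C9 and O3 take up the new bonds, and S5 takes up none.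

The alkene partner is `C=CC(=O)[CH:6]=[CH2:4]`, a ketone with a vinyl group on each side of the carbonyl. One vinyl group reacts. Its C6 is joined to the carbonyl carbon and carries one hydrogen, and C4 is the terminal methylene end with two hydrogens. The carbonyl and the second vinyl group stay as drawn. So the carbon end of the sulfine goes to the carbon next to the carbonyl, and its oxygen goes to the terminal carbon.

At the transition state the reacting atoms form a ring of five atoms, and its shape is exo, with the carbonyl group s-cis to the reacting C6-C4 double bond.

The product `C=CC(=O)[C@H:6]1[CH2:4][O:3][S:5][CH2:9]1` carries a new five-membered ring of C6, C9, S5, O3 and C4, with sulfur and oxygen as neighbours. C6 now bears two ring bonds, one hydrogen and the untouched acryloyl group, and it is a stereocentre as drawn.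

Geometries from B3LYP-D3(BJ)/def2-SVP; on them electronic energies in the gas phase, barriers from the separated molecules. Between B3LYP-D3(BJ)/def2-SVP and B3LYP-D3(BJ)/def2-TZVP this step's barrier moves by +7.8 kcal/mol: from 6.1 kcal/mol to 13.9 kcal/mol. Eight of ten of the 423 steps of its class computed alike show a move between +7.8 kcal/mol and +11.0 kcal/mol, with a median of +9.3 kcal/mol: this step lies at the lower edge of that span. The barrier at B3LYP-D3(BJ)/def2-SVP with the class's median added came within 1.7 kcal/mol of the barrier at B3LYP-D3(BJ)/def2-TZVP in eight of ten or more of these steps: allow for as much on a next step of the class. On this step itself 6.1 kcal/mol with the median added gives 15.4 kcal/mol, 1.5 kcal/mol from the 13.9 kcal/mol at B3LYP-D3(BJ)/def2-TZVP: within that allowance.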